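In the reactant of `COc1ccc(C2([S@H+:2][SiH2-:8])CC2)cc1>>COc1ccc(C2([S:2][SiH3:8])CC2)cc1`, sulfur S2 carries three substituents: the hydrogen H2, the silicon Si8 and a ring carbon. S2 bears the formal positive charge and Si8 the formal negative charge. Besides S2 and H2, Si8 holds one further pair of hydrogens in the product's count of three, two of them present from the outset. The ring in this molecule has three carbon atoms, and one of them also bears a para-methoxyphenyl group. Across the arrow, the Si8-H2 bond forms and the S2-H2 bond breaks, both formal charges are gone, and S2 stays bonded to Si8 and to the ring carbon.

The step drawn here, read from left to right, is a shift of a hydrogen from sulfur to silicon in the Lewis adduct of a silylene with a single thiol molecule, the second half of the insertion into the S-H bond, computed in the gas phase.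

How high is the saddle point between these two structures? What value does that height take in each kind of energy? And from which point is the count begun?

Throughout, the level is ωB97M-V/def2-TZVP//B3LYP-D3(BJ)/def2-SVP in the gas phase, the energies are given in electronic energy and a barrier is counted from the reactant at its lowest located minimum, unless something else is named. For H2 on its way from S2 to Si8, the calculation finds a barrier that comes to 20.1 kcal/mol above the reactant at its lowest located minimum, in electronic energy at ωB97M-V/def2-TZVP//B3LYP-D3(BJ)/def2-SVP in the gas phase. Every further kind of energy starts from this figure. Vibration enters next: the saddle point and the reactant each receive their zero-point energy, and the step then shows a barrier that comes to 17.8 kcal/mol above the reactant at its lowest located minimum, in electronic energy with zero-point energy at ωB97M-V/def2-TZVP//B3LYP-D3(BJ)/def2-SVP in the gas phase.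

The enthalpy of activation is the difference in enthalpy between the transition state and the reactant, each taken with its vibrational and thermal terms. On that scale the same saddle point presents a barrier that comes to 17.7 kcal/mol above the reactant at its lowest located minimum, in enthalpy at ωB97M-V/def2-TZVP//B3LYP-D3(BJ)/def2-SVP in the gas phase. Free energy is the next kind, and its harmonic form yields a barrier that comes to 17.7 kcal/mol above the reactant at its lowest located minimum, in free energy (harmonic, 1 atm) at ωB97M-V/def2-TZVP//B3LYP-D3(BJ)/def2-SVP in the gas phase. Treating the low modes after Grimme returns a barrier that comes to 17.9 kcal/mol above the reactant at its lowest located minimum, in free energy (low modes after Grimme, 1 atm) at ωB97M-V/def2-TZVP//B3LYP-D3(BJ)/def2-SVP in the gas phase. The final item is the standard state, for which the calculation arrives at a barrier that comes to 17.9 kcal/mol above the reactant at its lowest located minimum, in free energy (low modes after Grimme, 1 M) at ωB97M-V/def2-TZVP//B3LYP-D3(BJ)/def2-SVP in the gas phase. Expressed as a difference between kinds of energy, at B3LYP-D3(BJ)/def2-SVP in the gas phase, free energy (low modes after Grimme, 1 M) in place of electronic energy lowers the barrier, counted from the reactant at its lowest located minimum, by 2.2 kcal/mol.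

From where is the barrier counted? Each value so far starts from the reactant at its lowest located minimum. The path has a starting point of its own, and from there the step has a barrier that comes to 18.0 kcal/mol above the minimum at the reactant end of the path, in electronic energy at ωB97M-V/def2-TZVP//B3LYP-D3(BJ)/def2-SVP in the gas phase.

The path ends at `COc1ccc(C2(S[SiH3])CC2)cc1`, neutral as drawn, with three hydrogens on silicon. The functional of the geometries assigns a -45.6 kcal/mol reaction energy between the minima at the two ends of the path, in electronic energy at B3LYP-D3(BJ)/def2-SVP in the gas phase. The step has a -47.0 kcal/mol reaction energy between the minima at the two ends of the path, in electronic energy at ωB97M-V/def2-TZVP//B3LYP-D3(BJ)/def2-SVP in the gas phase.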